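I begin with the forecaster's first look at this drawing: `[CH:9](=[CH:2]\C(CCO)CCO)/C(NC)=O.[CH:1]1C[CH:3]=[CH:6][CH:7]=1.FC(c1cc(C(F)(F)F)cc(NC(Nc2cc(cc(C(F)(F)F)c2)C(F)(F)F)=S)c1)(F)F>>OCCC(CCO)[C@H:2]1[C@@H:3]2[CH:6]=[CH:7][C@H:1]([C@@H:9]1C(NC)=O)C2.FC(F)(F)c1cc(C(F)(F)F)cc(c1)NC(Nc1cc(C(F)(F)F)cc(c1)C(F)(F)F)=S`.

The reaction is a Diels-Alder reaction of an unsaturated carbonyl compound with a thiourea beside it.

I read the changes off the drawing. C2-C3 and C9-C1 are the new bonds. C9-C2, C3-C6 and C7-C1 become single bonds, and C6-C7 turns into a double bond. The diaryl thiourea is drawn the same on both sides.

The forecaster was shown the drawings, the changing bonds, the method and the questions, and no number.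

The forecaster thought that the diaryl thiourea would take no covalent part. It expected the thiourea to hold the amide carbonyl oxygen and to lower the acceptor orbital of the alkene. The forecaster argued that the amide would be a weak activating group because nitrogen donation would blunt the carbonyl's pull. The branched alkyl group on C2 should add to the barrier too. Thiourea binding should recover part of this, though only moderately in the gas phase. The forecaster assumed that the partners would lie well packed at the energy zero. It reasoned that this stabilisation would be unavailable to lower the barrier. The planar, locked diene should remain highly reactive. From all this the forecaster fixed on one barrier value.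

I move to the lengths of the new bonds. The forecaster reasoned that polarisation would make C2 the electrophilic end. Binding at the carbonyl should strengthen this bias. The branched group on C2 should work against it because it would hinder close approach at that carbon. The forecaster concluded that the two lengths would differ modestly, with C2-C3 the shorter.

Now I turn to the calculation.

Both energies and geometries were taken from OrbMol v2, a neural network potential. The potential stands in for ωB97M-V with def2-TZVPD. A small network taught on similar steps at the potential's target DFT level corrected geometries and energies alike.

Gas-phase electronic energy is meant, measured from the path's first minimum; at the start of the path the molecules form a single complex.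

How high is the climb? I find a barrier of 24.5 kcal/mol. One arrangement and conformer of the partners was followed, and a lower one may exist.

The blind guess of 21.0 kcal/mol for the barrier lay 3.5 kcal/mol too low.

I set the two sides of the step against each other and note an energy of reaction of -18.5 kcal/mol between the path's two minima, where the products remain together as one complex.

Next I want the bonds. Bond orders are Wiberg's, from GFN2-xTB.

For scale, the product has C2-C3 of length 1.57 Å in the path's last minimum and a C9-C1 distance of 1.57 Å at the product end of the path.

I go to the saddle point and take the new bonds, which show a C2-C3 bond order of 0.39 in the transition structure and a C9-C1 bond order of 0.25.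

The bond between the two alkene carbons has a C9-C2 bond order of 1.45.

The ring of the cyclopentadiene has a C3-C6 bond order of 1.43, a C6-C7 bond order of 1.40 and a C7-C1 bond order of 1.50.

I commit to the lengths now, one bond at a time. The optimised structure shows a C2-C3 length of 2.11 Å at the saddle.

The forecast of 2.14 Å for C2-C3 came out 0.03 Å too long.

The other new bond comes to a C9-C1 distance of 2.32 Å in the transition structure.

The forecast of 2.36 Å for C9-C1 came out 0.04 Å too long. The drawing leaves out a hydrogen bond from a hydrogen on nitrogen of the diaryl thiourea to a carbonyl oxygen, present at all three points. A hydrogen bond that is not drawn joins another hydrogen on nitrogen of the diaryl thiourea to a carbonyl oxygen at all three points. The carbonyl group on the alkene lies under the diene (endo), and the other approach is not told here.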